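`FC(F)[C:1]#[N+:2][S-:8].FC(F)(F)/[N:9]=[CH:4]/c1ccccc1`

The two reactions differ in one group, the group on N9: trifluoromethyl in one member, cyanomethyl in the other. Everything else in the two structures is the same. Both start from `FC(F)C#[N+][S-]`, which meets `FC(F)(F)/N=C/c1ccccc1` in the trifluoromethyl member and `N#CC/N=C/c1ccccc1` in the cyanomethyl member.

With the atoms labelled, the trifluoromethyl member is drawn as `FC(F)[C:1]#[N+:2][S-:8].FC(F)(F)/[N:9]=[CH:4]/c1ccccc1>>FC(F)[C:1]1=[N:2][S:8][C@@H:4](c2ccccc2)[N:9]1C(F)(F)F`, and the cyanomethyl member as `FC(F)[C:1]#[N+:2][S-:8].N#CC/[N:9]=[CH:4]/c1ccccc1>>N#CC[N:9]1[C:1](C(F)F)=[N:2][S:8][C@H:4]1c1ccccc1`. Two new bonds form in each, C1-N9 and S8-C4. The product of each holds a five-membered ring. As drawn, C1-N2 goes from a triple to a double bond, and N9-C4 drops to a single bond. The varied group therefore stands directly on an atom that gains a bond, and that same atom holds the double bond to C4, the carbon that takes up the sulfur.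

What does a change on N9 do to the barrier? And at the transition state, what becomes of the bond that N9 itself gains, and of the other new bond, at C4?

The barrier comes now, and energies are given in electronic energy at ωB97M-V/def2-TZVP//B3LYP-D3(BJ)/def2-SVP in the gas phase, unless something else is named, and a barrier is counted from the separated molecules. Each member has its barrier, and from the trifluoromethyl member to the cyanomethyl member the barrier in electronic energy above the separated molecules at ωB97M-V/def2-TZVP//B3LYP-D3(BJ)/def2-SVP in the gas phase goes down by 2.9 kcal/mol, from 2.1 kcal/mol to -0.8 kcal/mol.

Next come the transition states. For what follows, by bond order is meant the Wiberg bond order in the IAO basis, at B3LYP-D3(BJ)/def2-SVP. The transition state is early in both members.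

N9 carries the varied group, and the bond it gains is C1-N9. Does that bond differ between the members? The two members are about the same in the C1-N9 distance and the share of its change in bond order that C1-N9 has made, all at the transition state.

The other new bond is S8-C4, which joins the sulfur end of `FC(F)[C:1]#[N+:2][S-:8]` to C4. How long is it in each transition state? S8-C4 at the transition state of the cyanomethyl member, 2.94 Å, is longer than that bond at the transition state of the trifluoromethyl member, 2.79 Å. How far has it come in bond order? The share of its change in bond order that S8-C4 has made at the transition state of the trifluoromethyl member, 25%, is larger than that at the transition state of the cyanomethyl member, 16%.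

Where does the step end? The trifluoromethyl member ends in `FC(F)C1=NS[C@@H](c2ccccc2)N1C(F)(F)F`, and the cyanomethyl member ends in `N#CCN1C(C(F)F)=NS[C@H]1c1ccccc1`. In the calculation, the reaction energy in electronic energy between the separate, relaxed molecules of the two sides at ωB97M-V/def2-TZVP//B3LYP-D3(BJ)/def2-SVP in the gas phase for the trifluoromethyl member, -45.8 kcal/mol, is higher than that for the cyanomethyl member, -52.6 kcal/mol.

The barriers can also be read with the method used for the geometries. There, the barrier in electronic energy above the separated molecules at B3LYP-D3(BJ)/def2-SVP in the gas phase for the cyanomethyl member, -6.6 kcal/mol, is lower than that for the trifluoromethyl member, -3.7 kcal/mol.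

Does the S8-C4 distance at the transition state go along with the barrier in this pair?

In this pair the lower barrier in electronic energy above the separated molecules at ωB97M-V/def2-TZVP//B3LYP-D3(BJ)/def2-SVP in the gas phase goes with the longer S8-C4 distance at the transition state.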